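I look at what sits around the reacting atoms in the drawing: `C[C:6](C)([S@@+:7](c1cccc([N+](=O)[O-])c1)[CH2-:8])[CH3:1]>>O=[N+]([O-])c1cccc([S:7][CH3:8])c1.C[C:6](C)=[CH2:1]`. As drawn, from left to right, this step is an alpha',beta elimination of a free sulfonium ylide over five centres, the ylide carbon taking the beta hydrogen, giving an alkene and a sulfide.

The left side is one molecule, `[CH2-:8][S@+:7](c1cccc([N+](=O)[O-])c1)[C:6](C)(C)[CH3:1]`. Sulfur S7 carries a formal plus charge, and the carbon C8 attached to it is a methylene end with a formal minus charge. C6 is the quaternary carbon of a tert-butyl group, bonded directly to S7. C1 is one of the three methyl carbons of that group, and H1 is one of the hydrogens on C1. The third group on S7 is an aryl ring with a nitro group meta to the sulfur. Counted from S7, C8 is the alpha' carbon and C1 is the beta carbon, with C6 standing between S7 and C1. The five centres are C8, S7, C6, C1 and H1.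

The right side is two neutral molecules: the aryl methyl sulfide `[CH3:8][S:7]c1cccc([N+](=O)[O-])c1` and isobutene `[CH2:1]=[C:6](C)C`. Between the two sides, one bond forms and two break. H1-C8 forms, and the methylene end C8 becomes the methyl group of the sulfide. H1-C1 breaks. C6-S7 breaks, and the tert-butyl carbons leave the sulfur as a separate molecule. C1-C6 rises to a double bond, with C1 as the methylene end of isobutene. The formal charges on S7 and C8 are gone on the product side, and S7 ends as the sulfur of a neutral sulfide.

Both reaction energies are differences between the separate, relaxed molecules of the two sides, product side less reactant side; in this class one molecule becomes two; geometries, harmonic frequencies and energies are all computed at B3LYP-D3(BJ)/def2-SVP in the gas phase; each species counts as an ideal gas at 1 atm, 298.15 K; what is called the entropy term is minus the temperature times the change of entropy: plus where entropy is lost, minus where it is gained. The correction of this step is -13.4 kcal/mol: its reaction energy is -34.0 kcal/mol in electronic energy and -47.4 kcal/mol in free energy. One molecule ends as two, so vibration has turned into free motion: the entropy term alone comes to -12.7 kcal/mol; the rest of the correction, -0.7 kcal/mol, is zero-point energy and thermal enthalpy. Leaving the class aside and counting all 8,900 computed steps in which one molecule becomes two, none larger than 27 non-hydrogen atoms, the corrections have -15.2 kcal/mol as their median, and four in five of them lie from -17.1 kcal/mol to -13.4 kcal/mol; for a similar step of a class not counted here the rule by the count of molecules says: take 15.2 kcal/mol off its electronic reaction energy; margin 1.9 kcal/mol. The margin is too narrow for some kinds of splitting, though, which take off about 18 kcal/mol. Within the class, over 62 counted steps, the correction has its median at -13.0 kcal/mol; -13.9 kcal/mol to -12.0 kcal/mol holds four of five; the step told here stands inside that range. To estimate the reaction energy in free energy of a further step of this class, take 13.0 kcal/mol off its electronic reaction energy and allow a margin of 1.0 kcal/mol (how far that range reaches from its median: at least four in five of the counted steps stay within that margin); a margin here is on the correction alone, not on the reaction energy's own accuracy. This step by the count of molecules: -49.2 kcal/mol, against -47.4 kcal/mol from the calculation, a gap of 1.8 kcal/mol, inside the count's margin of 1.9 kcal/mol. The class's rule, worked likewise: -34.0 kcal/mol less 13.0 kcal/mol gives -47.0 kcal/mol, and that lies 0.4 kcal/mol from the computed -47.4 kcal/mol, inside the class's margin of 1.0 kcal/mol; the nearer estimate is the class's.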